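How high a barrier stands between this radical and the ring it can make? The step as drawn: `C(Oc1[c:9]c(-c2ccc(Cl)cc2)c(-c2ccccc2)nn1)[CH:5]=[CH2:7]>>c1(-c2ccccc2)nnc2OC[C@@H:5]([c:9]2c1-c1ccc(cc1)Cl)[CH2:7]`.

The reactant has a six-membered ring with two adjacent nitrogens. C9 in that ring carries no hydrogen and bears the radical centre. Which groups sit next to it? One neighbouring ring carbon holds the chlorophenyl group. The other holds an oxygen, and that oxygen is tied through a methylene group to C5, which is doubly bonded to the terminal C7. The product carries a new five-membered ring, fused to the six-membered one.

Which bonds have to change? C5-C9 forms. C7-C5 drops to a single bond, and C7 bears the radical centre in the product. Nothing breaks as drawn.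

The change drawn is an attack of an aryl radical on an allyl group that makes a five-membered ring.

What has to be known next? How close do C9 and C5 stand at the saddle point, and what has happened there to the double bond? The computed structure shows C5-C9 at 2.28 Å at the saddle, and the product has C5-C9 measuring 1.52 Å at the product end of the path. For the double bond, the computation shows a C7-C5 distance of 1.32 Å at the path's start and C7-C5 measuring 1.35 Å in the transition structure. The product carries a C7-C5 length of 1.48 Å at the end of the path.

Lengths alone give no energy. Before any energy, one thing has to be known: barriers count from the minimum on the reactant side, as gas-phase electronic energy. The neural network potential OrbMol v2 provided energies and coordinates.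

How high, then, is the step? The calculation finds a 2.5 kcal/mol barrier. And where does the step finish? The computed answer is a -31.8 kcal/mol reaction energy from one end of the path to the other. The path was traced from a single starting conformer. The potential was trained to match ωB97M-V/def2-TZVPD.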